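How do the loss of carbon dioxide and the loss of a ketene compare as the two ways in which the four-membered ring of `O=C1C[C@@H](c2cccc(Cl)c2)O1` can fall apart?

Both paths start from the same molecule, `O=[C:6]1[CH2:9][C@@H:7](c2cccc(Cl)c2)[O:2]1`. Its ring runs from C6, which carries the carbonyl oxygen, to the methylene carbon C9, then to C7, which carries the chlorophenyl group, then to the ring oxygen O2 and back to C6. Each path breaks two ring bonds that share no atom, and the paths differ in which two.

The loss of carbon dioxide is `O=[C:6]1[CH2:9][C@@H:7](c2cccc(Cl)c2)[O:2]1>>O=[C:6]=[O:2].Clc1cccc([CH:7]=[CH2:9])c1`. On this path C9-C6 breaks and C7-O2 breaks, while C9-C7 rises to a double bond and O2-C6 rises to a double bond. C6 departs with both its oxygens as `O=C=O`, and C7 and C9 stay on the aryl group in the alkene `C=Cc1cccc(Cl)c1`.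

The loss of a ketene is `O=[C:6]1[CH2:9][C@@H:7](c2cccc(Cl)c2)[O:2]1>>O=[C:6]=[CH2:9].Clc1cccc([CH:7]=[O:2])c1`. On this path C9-C7 breaks and O2-C6 breaks, while C9-C6 rises to a double bond and C7-O2 rises to a double bond. C6 and C9 depart as the ketene `C=C=O`, and C7 stays bonded to O2 as the aldehyde carbon of `O=Cc1cccc(Cl)c1`. Each bond that one path breaks is thus a bond that the other path takes to a double bond.

Two questions are open. What barrier does each path have, and what distinguishes the two transition states?

For the description of each transition state, the bond orders are of Wiberg's kind, in the IAO basis and the charges are IAO charges, at B3LYP-D3(BJ)/def2-SVP. Take the loss of carbon dioxide. The two breaking bonds have made 58% of their change in bond order on average at the transition state of the loss of carbon dioxide path. Of C9-C6 and C7-O2, which has moved further? C7-O2 is further along than C9-C6 at the transition state of the loss of carbon dioxide path.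

Now take the loss of a ketene. The two breaking bonds have made 55% of their change in bond order on average at the transition state of the loss of a ketene path. And of C9-C7 and O2-C6, which has moved further? At the transition state of the loss of a ketene path, O2-C6 is less advanced than C9-C7. As for the place of the saddle point along each path, the transition state is central in both paths.

How high do the two transition states stand? Barriers are counted from the reactant at its lowest located minimum; unless something else is named they are given in electronic energy, in the gas phase, at ωB97M-V/def2-TZVP//B3LYP-D3(BJ)/def2-SVP. Set side by side in the calculation, going from the loss of a ketene path to the loss of carbon dioxide path lowers the barrier in electronic energy above the reactant at its lowest located minimum at ωB97M-V/def2-TZVP//B3LYP-D3(BJ)/def2-SVP in the gas phase by 13.6 kcal/mol, from 53.6 kcal/mol to 40.0 kcal/mol. On these barriers, the loss of carbon dioxide path is favoured over the loss of a ketene path, of the paths computed. Beside them stands a second pair of barriers: the barrier in electronic energy above the reactant at its lowest located minimum at B3LYP-D3(BJ)/def2-SVP in the gas phase on the loss of a ketene path, 46.4 kcal/mol, is higher than that on the loss of carbon dioxide path, 33.1 kcal/mol. What of the two ends of the paths, the separated products? Here the reaction energy in electronic energy between the separate, relaxed molecules of the two sides at ωB97M-V/def2-TZVP//B3LYP-D3(BJ)/def2-SVP in the gas phase on the loss of a ketene path, 28.4 kcal/mol, is higher than that on the loss of carbon dioxide path, -9.9 kcal/mol.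

What distinguishes the transition states themselves? One question is how evenly the bond changes run on each path, and here the synchronicity at the transition state of the loss of carbon dioxide path, 0.59, is smaller than that at the transition state of the loss of a ketene path, 0.77.

The other question concerns the charges on the four ring atoms, starting with the two carbons that end up together in the alkene on one path and in different products on the other. The charge on C9 at the transition state of the loss of carbon dioxide path, -0.37 e, is more positive than that at the transition state of the loss of a ketene path, -0.46 e, and the charge on C7 at the transition state of the loss of a ketene path, 0.19 e, is more positive than that at the transition state of the loss of carbon dioxide path, 0.08 e. The carbonyl carbon comes next: the charge on C6 at the transition state of the loss of carbon dioxide path, 0.57 e, is more positive than that at the transition state of the loss of a ketene path, 0.45 e. That leaves the ring oxygen. The charge on O2 at the transition state of the loss of a ketene path, -0.34 e, is more positive than that at the transition state of the loss of carbon dioxide path, -0.53 e.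

Does the barrier go along with the charge on O2 at the transition state?

In this pair the lower barrier in electronic energy above the reactant at its lowest located minimum at ωB97M-V/def2-TZVP//B3LYP-D3(BJ)/def2-SVP in the gas phase goes with the more negative charge on O2 at the transition state.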